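In `[BH3-:9][NH3+:2].C/[CH:8]=[N:6]/C>>[BH2:9][NH2:2].C[CH2:8][NH:6]C` you have two bonds to make, H2-N6 and H9-C8, and two to break, H2-N2 and B9-H9. Which hydrogen goes where? Read the bonds just listed. H9 stands on boron B9 on the left and ends on carbon C8 on the right. H2 stands on nitrogen N2 on the left and ends on nitrogen N6. The ammonia-borane partner gives up one hydrogen from each of its two heavy atoms, and the imine takes one hydrogen at each end of its double bond.

What does that do to the imine? In `C/[CH:8]=[N:6]/C` the atoms C8 and N6 are joined by a double bond, and in `C[CH2:8][NH:6]C` C8-N6 drops to a single bond. As drawn, C8 starts with a methyl group, one hydrogen and N6. It ends with a methyl group, two hydrogens and N6, which makes an ethyl group on the nitrogen. N6 carries its methyl group throughout, and with the former H2 in place you are looking at a secondary amine bearing one ethyl and one methyl group.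

And the other partner? In `[BH3-:9][NH3+:2]` a boron with three hydrogens is joined to a nitrogen with three hydrogens, and the drawing puts a formal negative charge on B9 and a formal positive charge on N2. In `BN` boron and nitrogen each keep two hydrogens, and both formal charges are gone.

Here is a quick check you can do by counting neighbours. B9 has four on the left and three on the right, and N2 has the same count. C8 has three on the left and four on the right, and N6 has two on the left and three on the right.

Where does that leave you? All these changes stand in the same step, with one saddle point between the two sides. How high is that saddle point?

Energies are electronic, at B3LYP-D3(BJ)/def2-SVP; the barrier is counted from the complex of the two partners; each number in a solvent rests on single points at the gas-phase geometries and is set against the gas phase; 0.5 kcal/mol or less counts as about the same. The calculation gives a barrier of 18.4 kcal/mol in the gas phase. In acetonitrile the conductor-like model raises the barrier by 5.1 kcal/mol and SMD raises it by 5.8 kcal/mol. In toluene the conductor-like model raises the barrier by 2.9 kcal/mol and SMD raises it by 3.2 kcal/mol. Acetonitrile leaves the barrier 2.2 kcal/mol above where toluene leaves it, both in the conductor-like model. The charges are IAO charges. The named atoms are boron B9, nitrogen N2 and the hydrogens H9 and H2 of the ammonia-borane partner, with carbon C8 and nitrogen N6 of the imine; at them H2-N6 and H9-C8 form, H2-N2 and B9-H9 break, and C8-N6 drops to a single bond. The named atoms bear about as much charge, whatever its sign, at the transition state as at the reactant end of the path: within 0.10 e. Take the 8,461 steps computed alike whose named atoms bear about as much charge, signs aside, at the transition state, within 0.10 e: in every 100 of them acetonitrile in the conductor-like model lowers the barrier in 54, leaves it about the same in 33 and raises it in 13; this step is among the 13 with the higher barrier; in SMD acetonitrile raises this step's barrier.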